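`N[C:4]1=[C:7]([CH2:5][CH:9]=O)C1`

Notes to self on the formyl shift. C4-C9 forms and C9-C5 breaks. That is the whole of the bond making and bond breaking as drawn. The reaction with its labels is `N[C:4]1=[C:7]([CH2:5][CH:9]=O)C1>>N[C:4]1([CH:9]=O)C[C:7]1=[CH2:5]`.

Reading the reactant `N[C:4]1=[C:7]([CH2:5][CH:9]=O)C1`: C4 carries the amino group and is doubly bonded to C7 inside a three-membered ring. C7 carries the methylene carbon C5, and C5 carries the aldehyde carbon C9. In the product `N[C:4]1([CH:9]=O)C[C:7]1=[CH2:5]` the aldehyde carbon sits on C4, next to the amino group, and C5 is a terminal methylene outside the ring. Alongside the migration, C7-C5 rises to a double bond. C4-C7 drops to a single bond. So the aldehyde group walks from one end of the C5, C7, C4 chain to the other end, and the double bond moves the opposite way. At the saddle point the reacting atoms C4, C7, C5 and C9 form a ring of four atoms.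

Questions to carry along: how high is the barrier for this migration, and what does each of the other levels give for it when the geometries are kept as they were optimised? How does the energy of the product end stand against the reactant end? By how much does each level differ from the geometry's own?

Convention for what comes next: the level is B3LYP-D3(BJ)/def2-SVP in the gas phase and the energies are given in electronic energy, unless something else is named; a barrier is counted from the minimum at the reactant end of the path.

Barriers, all four side by side: with the saddle point and the minima on both sides kept as optimised at B3LYP-D3(BJ)/def2-SVP, the barrier in electronic energy above the minimum at the reactant end of the path in the gas phase comes to 49.2 kcal/mol at B3LYP-D3(BJ)/def2-SVP, 50.2 kcal/mol at B3LYP/def2-SVP, 47.8 kcal/mol at M06-2X/def2-TZVP and 49.0 kcal/mol at ωB97M-V/def2-TZVP.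

Now the reaction energies. At the geometry's own level the migration has a reaction energy in electronic energy between the minima at the two ends of the path at B3LYP-D3(BJ)/def2-SVP in the gas phase that comes to -11.2 kcal/mol. On the same geometries, the second entry is a reaction energy in electronic energy between the minima at the two ends of the path at B3LYP/def2-SVP//B3LYP-D3(BJ)/def2-SVP in the gas phase that comes to -10.0 kcal/mol. Next in the list comes a reaction energy in electronic energy between the minima at the two ends of the path at M06-2X/def2-TZVP//B3LYP-D3(BJ)/def2-SVP in the gas phase that comes to -10.9 kcal/mol. The fourth entry is a reaction energy in electronic energy between the minima at the two ends of the path at ωB97M-V/def2-TZVP//B3LYP-D3(BJ)/def2-SVP in the gas phase that comes to -12.3 kcal/mol.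

Shifts in the barrier, same order of levels. On the dispersion term: at B3LYP-D3(BJ)/def2-SVP, in electronic energy, the D3(BJ) dispersion term moves the barrier, counted from the minimum at the reactant end of the path, by 0.9 kcal/mol, which counts as about the same. Then, set against B3LYP-D3(BJ)/def2-SVP, M06-2X/def2-TZVP//B3LYP-D3(BJ)/def2-SVP lowers the barrier, counted from the minimum at the reactant end of the path, by 1.4 kcal/mol, both in electronic energy in the gas phase. Finally, set against B3LYP-D3(BJ)/def2-SVP, ωB97M-V/def2-TZVP//B3LYP-D3(BJ)/def2-SVP moves the barrier, counted from the minimum at the reactant end of the path, by 0.2 kcal/mol, which counts as about the same, both in electronic energy in the gas phase.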